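In `CC(=O)O[C@H:1]1[S:6][CH:8]=[C:4]1C>>CC(=O)O/[CH:1]=[C:4](\C)[CH:8]=[S:6]`, S6-C1 is the one bond that has to break, and no new bond joins a fresh pair of atoms. As drawn, from left to right, this step is a four-electron ring opening of a 2H-thiete. The four-membered ring of the reactant holds C1, S6, C8 and C4. C1 carries a hydrogen and, through its oxygen, the acetoxy group; C4 carries a methyl group, and C8 carries a hydrogen. The drawn product is an open chain. In it, S6-C8 rises to a double bond, C4-C1 rises to a double bond, and C8-C4 drops to a single bond. The acetoxy group and the methyl group stay on their carbons. How far does S6-C1 stretch at the saddle point? Do the three other ring bonds change in the same measure? Which end of the breaking bond takes up electrons?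

The optimised path has S6-C1 measuring 1.89 Å at the reactant end of the path and S6-C1 measuring 2.45 Å at the transition state. The bond orders are of Wiberg's kind, in the IAO basis and the charges are IAO charges, at B3LYP-D3(BJ)/def2-SVP. The breaking bond and its sulfur neighbour appear in the saddle-point structure as S6-C1 with a bond order of 0.53 at the transition state and S6-C8 with a bond order of 1.35. The two carbon-carbon bonds of the ring appear there as C4-C1 with a bond order of 1.22 and C8-C4 with a bond order of 1.56. S6-C1 has made 51% of its change in bond order. The transition state is central. For the electrons, the sulfur atom has a charge of 0.09 e on S6 at the reactant end of the path and a charge of -0.10 e on S6 at the transition state. Its carbon partner has a charge of 0.04 e on C1 at the reactant end of the path and a charge of 0.13 e on C1 at the transition state. Is there any intermediate stage on the way to the open chain? The path runs in one stage.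

How high is the climb? The setting, unless another is named: free energy (low modes after Grimme, 1 atm), M06-2X/def2-TZVP//B3LYP-D3(BJ)/def2-SVP, the gas phase, with a barrier measured from the reactant at its lowest located minimum. In the calculation, level after level on the same structures (the saddle point and the minima on both sides, from B3LYP-D3(BJ)/def2-SVP), the barrier in free energy (low modes after Grimme, 1 atm) above the reactant at its lowest located minimum in the gas phase reads 14.7 kcal/mol at B3LYP-D3(BJ)/def2-SVP, 15.4 kcal/mol at B3LYP-D3(BJ)/def2-TZVP, 21.4 kcal/mol at ωB97M-V/def2-TZVP, 19.8 kcal/mol at ωB97X-D/def2-SVP and 21.0 kcal/mol at M06-2X/def2-TZVP. Does a continuum of solvent move the barrier? At B3LYP-D3(BJ)/def2-SVP, in electronic energy, a conductor-like polarizable continuum model of toluene in place of the gas phase moves the barrier, counted from the reactant at its lowest located minimum, by 0.5 kcal/mol: the two values count as about the same. For the second solvent, at B3LYP-D3(BJ)/def2-SVP, in electronic energy, a conductor-like polarizable continuum model of acetonitrile in place of the gas phase moves the barrier, counted from the reactant at its lowest located minimum, by 1.0 kcal/mol: the two values count as about the same. Where does the step end, once the chain is open? The calculation closes the step with a reaction energy of -8.5 kcal/mol in free energy (low modes after Grimme, 1 atm) between the reactant and the product, each at its lowest located minimum at M06-2X/def2-TZVP//B3LYP-D3(BJ)/def2-SVP in the gas phase.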